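I start with what is drawn. The reaction is `CC[C:6]([C:5](C)=[CH2:3])=[CH2:1].[CH2:2]=[O:8]>>CC[C:6]1=[C:5](C)[CH2:3][O:8][CH2:2][CH2:1]1`. The ethyl diene is `[CH2:3]=[C:5](C)[C:6](=[CH2:1])CC`, the methoxy diene is `[CH2:3]=[C:5](C)[C:6](=[CH2:1])OC`, and the partner in both is formaldehyde, `[CH2:2]=[O:8]`. C1 and C3 are the two methylene ends. C5 and C6 are the inner carbons. C5 carries a methyl group in both. C6 carries the group I vary. C2 is the carbon of formaldehyde, O8 its oxygen. C1-C2 forms. C3-O8 forms. C6-C5 rises to a double bond. C1-C6 drops to a single bond. C5-C3 drops to a single bond. C2-O8 drops to a single bond. The varied group stands on C6, an atom that forms no new bond, directly beside C1, which does.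

What would one expect from these structures? The forecaster thought the ethyl group would help only a little. It reasoned that the methoxy oxygen would push density onto C1. The forecaster expected C1 to lead the attack on the electrophilic formaldehyde carbon. The forecaster argued that the oxygen would stabilise positive character at C6 during that attack. It concluded that the methoxy member would have the lower barrier. It guessed a gap of the size it thought typical for an alkoxy group in place of an alkyl group.

Energies are given in electronic energy at ωB97M-V/def2-TZVP//B3LYP-D3(BJ)/def2-SVP in the gas phase, unless something else is named, and a barrier is counted from the separated molecules. The blind forecast that the methoxy member would have the lower barrier holds: the barrier in electronic energy above the separated molecules at ωB97M-V/def2-TZVP//B3LYP-D3(BJ)/def2-SVP in the gas phase for the ethyl member, 22.6 kcal/mol, is higher than that for the methoxy member, 21.1 kcal/mol. On the size of the gap, the blind forecast of 4.0 kcal/mol for the gap by which the methoxy member would lie below the other, both barriers taken in electronic energy above the separated molecules at ωB97M-V/def2-TZVP//B3LYP-D3(BJ)/def2-SVP in the gas phase, came out 2.5 kcal/mol too large. I hold on to the difference itself: the barrier in electronic energy above the separated molecules at ωB97M-V/def2-TZVP//B3LYP-D3(BJ)/def2-SVP in the gas phase of the ethyl member lies 1.5 kcal/mol above that of the methoxy member.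

Now the transition states. By bond order is meant the Wiberg bond order in the IAO basis, by charge the IAO charge, at B3LYP-D3(BJ)/def2-SVP. The transition state is central in both members. The group stands on C6, and C6 is bonded to C1. The bond to ask about next is C1-C2. I take the ethyl member: at the transition state of the ethyl member, C1-C2 is further along than C3-O8. I turn to the methoxy member: C1-C2 is further along than C3-O8 at the transition state of the methoxy member. Some quantities I can tick off at once: the two members are about the same in the mean share of their change in bond order that the two forming bonds have made, the charge on C3 and the charge on C2, all at the transition state. How evenly do the bonds change? The synchronicity at the transition state of the methoxy member, 0.64, is smaller than that at the transition state of the ethyl member, 0.79.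

Then the oxygen of formaldehyde. The charge on O8 at the transition state of the methoxy member, -0.49 e, is more negative than that at the transition state of the ethyl member, -0.45 e. Where does the step end? The reaction energy in electronic energy between the separate, relaxed molecules of the two sides at ωB97M-V/def2-TZVP//B3LYP-D3(BJ)/def2-SVP in the gas phase for the ethyl member, -32.4 kcal/mol, is lower than that for the methoxy member, -28.8 kcal/mol. I go back to the barriers for one check: the barrier in electronic energy above the separated molecules at B3LYP-D3(BJ)/def2-SVP in the gas phase for the methoxy member, 15.3 kcal/mol, is lower than that for the ethyl member, 16.7 kcal/mol.

Now C1, the atom beside the group. The charge on C1 at the transition state of the methoxy member, -0.34 e, is more negative than that at the transition state of the ethyl member, -0.29 e. Does the charge on C1 at the transition state go along with the barrier here?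

In this pair the lower barrier in electronic energy above the separated molecules at ωB97M-V/def2-TZVP//B3LYP-D3(BJ)/def2-SVP in the gas phase goes with the more negative charge on C1 at the transition state.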